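Student: How high is the climb when this four-membered ring opens, and where on the way does the transition state lie?

Tutor: Let us begin with the drawing and leave energies aside for a moment: `C[C@@H:7]1[C:2](=O)[CH:1]=[C:5]1C1OCCO1>>C/[CH:7]=[C:5](\C1OCCO1)[CH:1]=[C:2]=O`. The reactant has a four-membered ring made of carbon atoms. C2 carries the carbonyl oxygen. C7, its neighbour in the ring, carries a methyl group and one hydrogen. C5, the other neighbour of C7, carries a dioxolane ring. That group is a five-membered ring with two oxygen atoms. C1 carries one hydrogen and stands between C2 and C5. Now compare the two sides. C2-C7 breaks, so the ring is lost. C5-C7 rises to a double bond, C2-C1 rises to a double bond, and C1-C5 drops to a single bond. C1 and C2 with the oxygen make up the ketene end of the chain, and the methyl group and the dioxolane ring stay on C7 and C5.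

The step drawn here, read from left to right, is an electrocyclic ring opening of a cyclobutenone to a vinylketene.

What would someone expect from these structures alone? The forecaster reasoned that the methyl on C7 should lower the barrier a little relative to the bare ring. The forecaster argued that the two ends of the path should lie close in energy, and that the breaking bond would have to stretch while the ends rotate. It concluded that the transition state should lie roughly midway along the path. The forecaster expected no intermediate and no shoulder; it thought that bond breaking and rotation would run as one smooth motion.

Now let us walk the path and see what the calculation has to say. The level is B3LYP-D3(BJ)/def2-SVP in the gas phase and the energies are given in electronic energy, unless something else is named; a barrier is counted from the minimum at the reactant end of the path. Charges are IAO charges and bond orders are Wiberg bond orders in the IAO basis. The bond to watch is C2-C7, the one that breaks. 23% into the stretch of the path in which the bonds change, the electronic energy at B3LYP-D3(BJ)/def2-SVP in the gas phase stands at 16.6 kcal/mol above the minimum at the reactant end of the path; C2-C7 is 1.82 Å long (bond order 0.75). Where does the transition state lie? The transition state comes at 51% of the stretch of the path in which the bonds change. Look again at C2-C7 there. 51% into the stretch of the path in which the bonds change, the electronic energy at B3LYP-D3(BJ)/def2-SVP in the gas phase stands at 24.5 kcal/mol above the minimum at the reactant end of the path; C2-C7 is 2.09 Å long (bond order 0.44).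

How high is the climb, then? In the calculation it comes out as a barrier of 28.2 kcal/mol in electronic energy above the minimum at the reactant end of the path at ωB97M-V/def2-TZVP//B3LYP-D3(BJ)/def2-SVP in the gas phase. The path itself has a barrier of 24.5 kcal/mol in electronic energy above the minimum at the reactant end of the path at B3LYP-D3(BJ)/def2-SVP in the gas phase. The blind forecast of 27.0 kcal/mol for the barrier in electronic energy above the minimum at the reactant end of the path at B3LYP-D3(BJ)/def2-SVP in the gas phase lies 2.5 kcal/mol over the calculated value. On its place along the path, the blind forecast that the transition state would be central holds: judged by how far the bond change has come at the transition state, 55% (under 40% early, over 60% late), the transition state is central; the per cent of the stretch says where it lies on the way, which is another measure. The blind forecast that the path would run in one stage holds: along the path the bonds change in one stage.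

Finally, the point at 51% of the stretch of the path in which the bonds change is not the path's end: its energy stands 26.7 kcal/mol above the minimum at the product end of the path. The calculation gives a reaction energy in electronic energy between the minima at the two ends of the path at B3LYP-D3(BJ)/def2-SVP in the gas phase that comes to -2.2 kcal/mol.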